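What could the forecaster see? The two reactants, `C[N:7](N)[CH2:5]C` and `N/[CH:9]=[CH:1]\N`, the product `C[N:7](N)[C@@H:1](N)[C@@H:9](N)[CH2:5]C`, and the list of bonds that change. What could it not see? Any length, any bond order, any energy from the calculation. I take the same seat and read the drawings myself.

In the reactants C5 is bonded to N7. C1 and C9 share a double bond, and each of them carries an amino group. In the product C5 sits on C9 and N7 sits on C1. So C5-C9 forms, N7-C1 forms, and C5-N7 breaks. C1-C9 drops to a single bond. The reacting atoms are C5, N7, C1 and C9, and at the transition state they make a ring of four atoms. That much is plain from the structures.

Now the forecaster's reasoning. The forecaster reasoned that adding a single bond to a double bond in a four-centre arrangement is electronically unfavourable, so it expected a very high barrier. It thought that nothing in the two molecules would ease this. The forecaster judged the alkene with its two amino groups to be electron rich, and it expected such an alkene to take the lone pair on N7 poorly. The forecaster thought the breaking carbon-nitrogen bond was unactivated. It reasoned that the amino group on N7 and the one on C1 could give some help, but it expected the barrier to stay very high all the same.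

On geometry, the forecaster pictured C5 as a primary carbon that would hang between N7 and C9. It expected the breaking bond to be strongly stretched while the forming carbon-carbon bond would still be long. It guessed the same length for both bonds to C5. The forecaster reasoned that both would be about equally distant from their bonded values, so it judged the transition state to be central.

That is the forecast. I turn to the calculation.

The energies are electronic energies at B3LYP-D3/TZVP in the gas phase, each side as the set optimised it, each molecule on its own: the energies and the saddle point come from the RGD1 data set, which assigned the saddle point to this reaction with a trained classifier and reports no path followed from it at a DFT level. Ours are the bond orders (Wiberg, IAO basis) and the IAO charges, at B3LYP-D3(BJ)/def2-SVP on the set's geometries.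

I begin with the geometry of the four-atom ring, and with the new carbon-carbon contact. The optimised saddle point has C5-C9 measuring 2.49 Å at the transition state. The forecast of 2.30 Å for C5-C9 is 0.19 Å shorter than the calculated value.

Next the bond that breaks. The same structure shows C5-N7 measuring 2.04 Å. For this bond, the forecast of 2.30 Å for C5-N7 is 0.26 Å longer than the calculated value.

The third changing contact closes the ring. I find N7-C1 measuring 1.57 Å, and N7-C1 at the transition state, 1.57 Å, is shorter than C5-N7, 2.04 Å.

Lengths are one view. Bond orders are the other. On the two forming bonds: the bond order of C5-C9 at the transition state, 0.38, is smaller than that of N7-C1, 0.80. The breaking bond carries a C5-N7 bond order of 0.44 at the transition state, and the former double bond shows a C1-C9 bond order of 1.07.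

How far has each bond come? I take them one at a time. C5-C9 stands at 38% of its change in bond order. N7-C1 stands at 80% of its change in bond order. C5-N7 stands at 56% of its change in bond order. Two of these pairs can be ranked: at the transition state, N7-C1 is further along than C5-C9, and C5-N7 is further along than C5-C9 at the transition state. As one figure for the whole ring, on average the three forming and breaking bonds stand at 58% of their change in bond order at the transition state. Where does that place the saddle point? The blind forecast that the transition state would be central holds: this is a central transition state.

Now the energies. I take the two sides before the height. The computed balance between reactants and product is a -16.9 kcal/mol reaction energy. For the back reaction there is a 91.5 kcal/mol reverse barrier above the product. The forward direction faces a barrier of 74.6 kcal/mol above the separate reactants. On that height, the blind forecast of 88.0 kcal/mol for the barrier lies 13.4 kcal/mol over the calculated value.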